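`Clc1ccc([CH:3]=[N+:8]=[N-:6])cc1.FC(F)(F)[C:2]#[CH:9]`

Two bonds have to be made, C3-C2 and N6-C9, while C3-N8 drops to a single bond and C2-C9 drops to a double bond. In the diazo compound `[N-:6]=[N+:8]=[CH:3]c1ccc(Cl)cc1`, C3 carries a hydrogen and the chlorophenyl group and is joined to N8, which is joined to the terminal N6. As drawn, N8 has a positive and N6 a negative formal charge. In `[CH:9]#[C:2]C(F)(F)F`, C2 bears the trifluoromethyl group and C9 bears a hydrogen. The two new bonds close a ring of five atoms in `FC(F)(F)[C:2]1=[CH:9][N:6]=[N:8][C@H:3]1c1ccc(Cl)cc1`: C3, C2, C9, N6 and N8.

The step drawn here, read from left to right, is a 1,3-dipolar cycloaddition of a diazo compound to an alkyne.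

The saddle point, where the reacting atoms form a ring of five atoms, and the minima on both sides were optimised at B3LYP-D3(BJ)/def2-SVP in the gas phase. Each other level here is a single point on those geometries. How high is the barrier at the geometry's own level? What do the two other levels give for this same saddle point? And how far apart do the numbers lie?

Unless something else is named, an energy here is an electronic energy at B3LYP-D3(BJ)/def2-SVP in the gas phase, and a barrier is counted from the separated molecules. The optimised structures give a 6.5 kcal/mol barrier in electronic energy above the separated molecules at B3LYP-D3(BJ)/def2-SVP in the gas phase. The first single point on them yields an 8.4 kcal/mol barrier in electronic energy above the separated molecules at M06-2X/6-31G(d)//B3LYP-D3(BJ)/def2-SVP in the gas phase. The second single point yields a 13.1 kcal/mol barrier in electronic energy above the separated molecules at ωB97X-D/def2-TZVP//B3LYP-D3(BJ)/def2-SVP in the gas phase.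

Now the two ends of the step, the starting molecules and the product. The optimised minima give a -54.3 kcal/mol reaction energy in electronic energy between the separate, relaxed molecules of the two sides at B3LYP-D3(BJ)/def2-SVP in the gas phase. Next comes a -59.8 kcal/mol reaction energy in electronic energy between the separate, relaxed molecules of the two sides at M06-2X/6-31G(d)//B3LYP-D3(BJ)/def2-SVP in the gas phase. The last of the three is a -55.4 kcal/mol reaction energy in electronic energy between the separate, relaxed molecules of the two sides at ωB97X-D/def2-TZVP//B3LYP-D3(BJ)/def2-SVP in the gas phase.

What separates the barriers, level by level? Set against B3LYP-D3(BJ)/def2-SVP, M06-2X/6-31G(d)//B3LYP-D3(BJ)/def2-SVP raises the barrier, counted from the separated molecules, by 1.9 kcal/mol, both in electronic energy in the gas phase. For the second single point, set against B3LYP-D3(BJ)/def2-SVP, ωB97X-D/def2-TZVP//B3LYP-D3(BJ)/def2-SVP raises the barrier, counted from the separated molecules, by 6.6 kcal/mol, both in electronic energy in the gas phase.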